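`CC/[CH:9]=[N+:8](/C)[O-:2].COC(=O)O[CH:1]=[CH2:3]`

Take the ring of five reacting atoms at the saddle point, C9, N8, O2, C3 and C1, and find them in the reaction as drawn: `CC/[CH:9]=[N+:8](/C)[O-:2].COC(=O)O[CH:1]=[CH2:3]>>CC[C@@H:9]1[N:8](C)[O:2][CH2:3][C@H:1]1OC(=O)OC`. As drawn, from left to right, this step is a 1,3-dipolar cycloaddition of a nitrone to an alkene.

Now read the structures with me. C9 carries the ethyl group and is doubly bonded to N8, which also carries the methyl group and O2. C1 carries the methoxycarbonyloxy group and is doubly bonded to C3. What changes as you go across the arrow? Two bonds form, C9-C1 and O2-C3. C9-N8 drops to a single bond, and C1-C3 drops to a single bond. The transition state is endo, with the methoxycarbonyloxy group as the reference.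

Where was that saddle point found? The saddle point and the minima on both sides were optimised at B3LYP-D3(BJ)/def2-SVP, and every other level you meet here is a single point on those geometries. Two questions are open. How high is the barrier at each level, and how far does the number differ from one level to another?

What follows is electronic energy at B3LYP-D3(BJ)/def2-SVP in the gas phase, with each barrier counted from the separated molecules, wherever nothing else is named. For this step the calculation finds an 8.5 kcal/mol barrier in electronic energy above the separated molecules at B3LYP-D3(BJ)/def2-SVP in the gas phase. Across the whole arrow it gives a reaction energy of -29.4 kcal/mol in electronic energy between the separate, relaxed molecules of the two sides at B3LYP-D3(BJ)/def2-SVP in the gas phase.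

Which level comes next? Stay with the functional of the geometry's level and change its basis set. This single point gives an 8.0 kcal/mol barrier in electronic energy above the separated molecules at B3LYP-D3(BJ)/6-31G(d)//B3LYP-D3(BJ)/def2-SVP in the gas phase. For the whole step you get a reaction energy of -31.6 kcal/mol in electronic energy between the separate, relaxed molecules of the two sides at B3LYP-D3(BJ)/6-31G(d)//B3LYP-D3(BJ)/def2-SVP in the gas phase. With B3LYP-D3(BJ)/def2-SVP as the reference, B3LYP-D3(BJ)/6-31G(d)//B3LYP-D3(BJ)/def2-SVP moves the barrier, counted from the separated molecules, by no more than 0.5 kcal/mol, in electronic energy in the gas phase: the two values count as about the same.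

Now keep that basis set and change the functional. What do you read there? The saddle point now stands at a 9.7 kcal/mol barrier in electronic energy above the separated molecules at M06-2X/6-31G(d)//B3LYP-D3(BJ)/def2-SVP in the gas phase. The two sides of the arrow are separated by a reaction energy of -39.7 kcal/mol in electronic energy between the separate, relaxed molecules of the two sides at M06-2X/6-31G(d)//B3LYP-D3(BJ)/def2-SVP in the gas phase. With B3LYP-D3(BJ)/def2-SVP as the reference, M06-2X/6-31G(d)//B3LYP-D3(BJ)/def2-SVP gives a barrier, counted from the separated molecules, that is 1.2 kcal/mol higher, in electronic energy in the gas phase.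

Return to the basis set of the geometry's level, and take two further functionals in turn. The first of them yields a 7.4 kcal/mol barrier in electronic energy above the separated molecules at PBE0-D3(BJ)/def2-SVP//B3LYP-D3(BJ)/def2-SVP in the gas phase. Beside that barrier stands a reaction energy of -36.1 kcal/mol in electronic energy between the separate, relaxed molecules of the two sides at PBE0-D3(BJ)/def2-SVP//B3LYP-D3(BJ)/def2-SVP in the gas phase. With B3LYP-D3(BJ)/def2-SVP as the reference, PBE0-D3(BJ)/def2-SVP//B3LYP-D3(BJ)/def2-SVP gives a barrier, counted from the separated molecules, that is 1.1 kcal/mol lower, in electronic energy in the gas phase.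

And the other one? Here you find a 10.7 kcal/mol barrier in electronic energy above the separated molecules at ωB97X-D/def2-SVP//B3LYP-D3(BJ)/def2-SVP in the gas phase. For the whole step it gives a reaction energy of -36.0 kcal/mol in electronic energy between the separate, relaxed molecules of the two sides at ωB97X-D/def2-SVP//B3LYP-D3(BJ)/def2-SVP in the gas phase. With B3LYP-D3(BJ)/def2-SVP as the reference, ωB97X-D/def2-SVP//B3LYP-D3(BJ)/def2-SVP gives a barrier, counted from the separated molecules, that is 2.2 kcal/mol higher, in electronic energy in the gas phase.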